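`Cl/[CH:9]=[CH:3]/[CH:1]=[CH2:8].C[C:5](C)=[CH:4]C(=O)C(F)(F)F`

Six reacting atoms make up the ring in which the bonds change: C8, C1, C3 and C9 of the diene, and C4 and C5 of the dienophile. The reaction as drawn is `Cl/[CH:9]=[CH:3]/[CH:1]=[CH2:8].C[C:5](C)=[CH:4]C(=O)C(F)(F)F>>C[C:5]1(C)[CH2:8][CH:1]=[CH:3][C@H:9](Cl)[C@H:4]1C(=O)C(F)(F)F`. The step drawn here, read from left to right, is a Diels-Alder reaction.

Read the partners atom by atom. C8 is a methylene end, and C9, at the other end of the chain, carries the chlorine. C5 carries two methyl groups, and C4 carries the trifluoroacetyl group. Two bonds form: C8-C5 closes at one side of the ring, and C9-C4 closes at the other. C8-C1, C3-C9 and C5-C4 each drop to a single bond, while C1-C3 rises to a double bond. The transition state in the calculation is exo, with the carbonyl of the trifluoroacetyl group s-cis to the C5-C4 double bond.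

How high is the climb to that saddle point? From which starting point is it counted? How far does the number move with the level of theory, and how far with the surrounding medium?

Unless something else is named, barriers are counted from the separated molecules and given in electronic energy, in the gas phase, at ωB97M-V/def2-TZVP//B3LYP-D3(BJ)/def2-SVP. For this saddle point the calculation gives a barrier of 21.2 kcal/mol at ωB97M-V/def2-TZVP//B3LYP-D3(BJ)/def2-SVP in the gas phase, in electronic energy, above the separated molecules.

The two molecules also form a complex at the reactant end of the path, and that minimum is a starting point of its own. Counted from the complex, the climb comes out as a barrier of 24.2 kcal/mol at ωB97M-V/def2-TZVP//B3LYP-D3(BJ)/def2-SVP in the gas phase, in electronic energy, above the complex of the two partners. How far apart do the two starting points lie? Counted from the complex of the two partners the barrier in electronic energy at B3LYP-D3(BJ)/def2-SVP in the gas phase is 5.6 kcal/mol higher than counted from the separated molecules. Keep basis-set superposition in mind: with a double-zeta basis, partners that sit close use each other's basis functions, so the complex and the saddle point both come out a few kcal/mol too low relative to the separated molecules.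

Now take the same structures and change the method that prices them. Keeping the structures of the saddle point and of the minima on both sides as B3LYP-D3(BJ)/def2-SVP gave them, the barrier in electronic energy above the separated molecules in the gas phase is 13.1 kcal/mol at B3LYP-D3(BJ)/def2-SVP, 11.7 kcal/mol at PBE0-D3(BJ)/def2-SVP, 15.6 kcal/mol at PBE0-D3(BJ)/def2-TZVP, 17.8 kcal/mol at ωB97X-D/def2-SVP and 21.2 kcal/mol at ωB97M-V/def2-TZVP. Each of these can be read against the level that made the geometries. On that reading, from B3LYP-D3(BJ)/def2-SVP to PBE0-D3(BJ)/def2-SVP//B3LYP-D3(BJ)/def2-SVP the barrier, counted from the separated molecules, falls by 1.4 kcal/mol; both barriers are in electronic energy in the gas phase. The next comparison is of the same kind: from B3LYP-D3(BJ)/def2-SVP to PBE0-D3(BJ)/def2-TZVP//B3LYP-D3(BJ)/def2-SVP the barrier, counted from the separated molecules, rises by 2.5 kcal/mol; both barriers are in electronic energy in the gas phase. A third one uses another functional: from B3LYP-D3(BJ)/def2-SVP to ωB97X-D/def2-SVP//B3LYP-D3(BJ)/def2-SVP the barrier, counted from the separated molecules, rises by 4.7 kcal/mol; both barriers are in electronic energy in the gas phase.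

Last comes the surrounding medium, taken four ways. The barrier, counted from the separated molecules, moves by 0.5 kcal/mol on the way from the gas phase into a conductor-like polarizable continuum model of acetonitrile, at B3LYP-D3(BJ)/def2-SVP, in electronic energy: the two values count as about the same. With the second model of that solvent, the barrier, counted from the separated molecules, moves by 0.7 kcal/mol on the way from the gas phase into the SMD (solvation model based on density) continuum model of acetonitrile, at B3LYP-D3(BJ)/def2-SVP, in electronic energy: the two values count as about the same. Then the other solvent enters: the barrier, counted from the separated molecules, moves by 0.4 kcal/mol on the way from the gas phase into a conductor-like polarizable continuum model of toluene, at B3LYP-D3(BJ)/def2-SVP, in electronic energy: the two values count as about the same. Its second model completes the set: the barrier, counted from the separated molecules, rises by 1.1 kcal/mol on the way from the gas phase into the SMD (solvation model based on density) continuum model of toluene, at B3LYP-D3(BJ)/def2-SVP, in electronic energy.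

Where does the step lead? The product `CC1(C)CC=C[C@H](Cl)[C@H]1C(=O)C(F)(F)F` carries a ring of six carbons with one double bond in it. The step has a -27.9 kcal/mol reaction energy at B3LYP-D3(BJ)/def2-SVP in the gas phase, in electronic energy, between the minima at the two ends of the path. The step shows a -33.1 kcal/mol reaction energy at ωB97M-V/def2-TZVP//B3LYP-D3(BJ)/def2-SVP in the gas phase, in electronic energy, between the minima at the two ends of the path.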